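What could the forecaster see? It had the drawn structures, the bonds that change, the level and the medium, and no number of the calculation. The step before it was `C(C)OC(=O)C1[C@H](NC(NC=1C)=O)c1[c:2](nc(CCCC)n1S(=O)(=O)c1cc(ccc1)Br)[Cl:8].[c:6]1(ccc(F)cc1)[O-:4]>>C1([C@H](NC(=O)NC=1C)c1[c:2](nc(CCCC)n1S(=O)(c1cc(ccc1)Br)=O)[O:4][c:6]1ccc(cc1)F)C(=O)OCC.[Cl-:8]`.

The change drawn is an attack by an anionic nucleophile on an aromatic carbon that carries a halogen.

What do the structures show? In the substrate Cl8 is bonded to C2 of an imidazole ring that bears an arylsulfonyl group on one nitrogen. In the product O4 is bonded to C2 and to C6 of the fluorinated ring, and chloride is a separate ion. C2-O4 forms and C2-Cl8 breaks.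

How high should the barrier be? The forecaster reasoned that the arylsulfonyl group would supply the main activation of an otherwise electron-rich ring, and that this activation would be moderate. It thought that attack at C2 would push negative charge onto the neighbouring ring carbon and onto neither ring nitrogen. The forecaster assumed that a bare phenoxide in the gas phase would bind to the urea hydrogens, and that part of this binding would be given up as oxygen approached C2. The forecaster reasoned that a good leaving group and an exothermic step would keep the barrier from being extreme.

How long should the two changing bonds be? The forecaster pictured a compact saddle point in which oxygen would be substantially bonded and chloride only partly released. It expected C2-Cl8 to be moderately stretched beyond its normal length. It expected C2-O4 to be longer than in a finished aryl ether.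

Now the energies. Both geometries and energies stem from a neural network potential named OrbMol v2. Gas-phase free energy (low modes after Grimme, at 298 K and 1 atm) is meant, measured from the complex of the two partners.

For the step as drawn, the calculation arrives at a barrier of 29.1 kcal/mol. The blind forecast of 23.0 kcal/mol for the barrier was 6.1 kcal/mol too low. The overall step comes with a -17.4 kcal/mol reaction energy, between the path's two minima, where the products remain together as one complex. A single arrangement and conformer of the partners was followed, and a lower one may exist.

Which way has charge moved between the two partners? Wiberg bond orders and charges are those of GFN2-xTB. The 4-fluorophenoxide has given up electron density at the transition state, and the substrate has taken up electron density at the saddle point.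

What do the bonds look like at the saddle point? The optimised structure carries a C2-O4 bond order of 0.58 in the transition state, a C2-Cl8 bond order of 0.83 and a C6-O4 bond order of 1.13.

Next, the oxygen side. Here the computed structures show C2-O4 of length 1.36 Å at the product end and C2-O4 at 1.69 Å at the saddle. The forecast of 1.78 Å for C2-O4 ended up 0.09 Å too long.

That leaves the chlorine side, with C2-Cl8 measuring 1.72 Å at the path's reactant end and C2-Cl8 at 1.83 Å at the saddle point. The guess of 2.10 Å for C2-Cl8 was 0.27 Å too long. The potential was fitted to ωB97M-V in def2-TZVPD. The energy of the saddle point was lowered by three tenths of a kcal/mol, a correction fitted to DFT on similar steps.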